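`CO[C:10]1=[CH:7][C@H:4]2[O:11][C:1](=O)[C@@H:8]1[C:2](C)=[C:9]2C(F)(F)F`

Start with the bridge. C1 is its carbonyl carbon, bonded to C8 on one side and to O11 on the other, and O11 is bonded to C4. Each of the two bridgeheads, C4 and C8, carries one hydrogen. C8 is bonded to C10, which bears the methoxy group, and to C2, which bears a methyl group. C4 is bonded to C7, which bears only a hydrogen, and to C9, which bears the trifluoromethyl group. The step as drawn is `CO[C:10]1=[CH:7][C@H:4]2[O:11][C:1](=O)[C@@H:8]1[C:2](C)=[C:9]2C(F)(F)F>>CO[c:10]1[cH:7][cH:4][c:9](C(F)(F)F)[c:2](C)[cH:8]1.O=[C:1]=[O:11]`. As drawn, from left to right, this step is a retro-Diels-Alder loss of carbon dioxide from the bicyclic adduct of a 2-pyrone and an alkyne.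

Setting the two sides against each other, C8-C1 and C4-O11 are the two bonds that break. O11-C1 rises to a double bond in the carbon dioxide that leaves. The six carbons C2, C4, C7, C8, C9 and C10 remain as one ring carrying all three groups.

The question now is how high the climb goes and how far down the step ends. The forecaster reasoned that the transition state would gain from the benzene ring taking shape. It reasoned that the departing carbon dioxide would be an excellent energy sink. The forecaster reasoned that the step should run downhill because the new ring and carbon dioxide would both contribute.

For what comes next, the level is ωB97M-V/def2-TZVP//B3LYP-D3(BJ)/def2-SVP in the gas phase and the energies are given in electronic energy, unless something else is named; a barrier is counted from the reactant at its lowest located minimum. The calculation finds a barrier in electronic energy above the reactant at its lowest located minimum at ωB97M-V/def2-TZVP//B3LYP-D3(BJ)/def2-SVP in the gas phase that comes to 17.7 kcal/mol. The blind forecast of 26.0 kcal/mol for the barrier in electronic energy above the reactant at its lowest located minimum at ωB97M-V/def2-TZVP//B3LYP-D3(BJ)/def2-SVP in the gas phase came out 8.3 kcal/mol too high.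

Now the vibrations go in, one correction at a time. Zero-point motion yields a barrier in electronic energy with zero-point energy above the reactant at its lowest located minimum at ωB97M-V/def2-TZVP//B3LYP-D3(BJ)/def2-SVP in the gas phase that comes to 15.9 kcal/mol. Next comes a barrier in enthalpy above the reactant at its lowest located minimum at ωB97M-V/def2-TZVP//B3LYP-D3(BJ)/def2-SVP in the gas phase that comes to 16.0 kcal/mol. Harmonic vibrations and full thermal terms give a barrier in free energy (harmonic, 1 atm) above the reactant at its lowest located minimum at ωB97M-V/def2-TZVP//B3LYP-D3(BJ)/def2-SVP in the gas phase that comes to 15.6 kcal/mol. Going from electronic energy to free energy (harmonic, 1 atm) at B3LYP-D3(BJ)/def2-SVP in the gas phase lowers the barrier, counted from the reactant at its lowest located minimum, by 2.1 kcal/mol.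

The treatment of low modes after Grimme gives each vibration an entropy between that of a harmonic oscillator and that of a free rotor, the closer to the rotor the softer the vibration, while zero-point energy and enthalpy stay harmonic. With that treatment the step has a barrier in free energy (low modes after Grimme, 1 atm) above the reactant at its lowest located minimum at ωB97M-V/def2-TZVP//B3LYP-D3(BJ)/def2-SVP in the gas phase that comes to 15.7 kcal/mol.

The standard state is the last switch to try. The harmonic route then arrives at a barrier in free energy (harmonic, 1 M) above the reactant at its lowest located minimum at ωB97M-V/def2-TZVP//B3LYP-D3(BJ)/def2-SVP in the gas phase that comes to 15.6 kcal/mol. The route after Grimme arrives at a barrier in free energy (low modes after Grimme, 1 M) above the reactant at its lowest located minimum at ωB97M-V/def2-TZVP//B3LYP-D3(BJ)/def2-SVP in the gas phase that comes to 15.7 kcal/mol.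

That leaves the place where the step leads. The step has a -44.6 kcal/mol reaction energy in electronic energy between the minima at the two ends of the path at ωB97M-V/def2-TZVP//B3LYP-D3(BJ)/def2-SVP in the gas phase. The path also carries a -50.1 kcal/mol reaction energy in electronic energy between the minima at the two ends of the path at B3LYP-D3(BJ)/def2-SVP in the gas phase. The calculation closes with a -41.0 kcal/mol reaction energy in electronic energy between the separate, relaxed molecules of the two sides at ωB97M-V/def2-TZVP//B3LYP-D3(BJ)/def2-SVP in the gas phase. The blind forecast of -52.0 kcal/mol for the reaction energy in electronic energy between the separate, relaxed molecules of the two sides at ωB97M-V/def2-TZVP//B3LYP-D3(BJ)/def2-SVP in the gas phase came out 11.0 kcal/mol too low.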